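What does this step do to the atoms that react, and which groups sit on them?

Take the drawing, where the groups on the reacting atoms can be read straight off: `N#Cc1cccc([CH2:3][OH:5])c1.CC(C)[CH:6]=[O:9]>>N#Cc1cccc([CH:3]=[O:5])c1.CC(C)[CH2:6][OH:9]`. The step drawn here, read from left to right, is an uncatalysed transfer of two hydrogens from an alcohol to a carbonyl group. The alcohol is `N#Cc1cccc([CH2:3][OH:5])c1`, a benzene ring carrying a cyano group and, meta to it, a hydroxymethyl group. C3 is the carbon of that hydroxymethyl group: it bears the ring, O5, H3 and one further hydrogen. O5 has two bonds as drawn, one to C3 and one to H5. The carbonyl partner is the aldehyde `CC(C)[CH:6]=[O:9]`. C6 bears O9 through a double bond, one hydrogen and an isopropyl group, a carbon with two methyl groups on it that is bonded to C6. O9 has no bond to any atom but C6. The alcohol supplies four of the named atoms, C3, H3, O5 and H5, and the aldehyde supplies C6 and O9.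

H3 passes from C3 to C6: the C3-H3 bond breaks and the H3-C6 bond forms. H5 passes from O5 to O9: the O5-H5 bond breaks and the H5-O9 bond forms. C3-O5 rises to a double bond, and C6-O9 drops to a single bond. The products as drawn are the aldehyde `N#Cc1cccc([CH:3]=[O:5])c1`, with one hydrogen on C3, and the alcohol `CC(C)[CH2:6][OH:9]`, with two hydrogens on C6, H3 among them, and the former H5 on O9.

One level serves throughout, B3LYP-D3(BJ)/def2-SVP, and the energies are electronic; each barrier stands above the separated molecules; every structure stays as optimised in the gas phase; a solvent model changes the energy alone. This step has a barrier of 16.9 kcal/mol in the gas phase and one of 18.4 kcal/mol in a conductor-like polarizable continuum model of toluene; that makes a shift of +1.5 kcal/mol. Across the 249 steps counted in this class, this change of medium moves the barrier by +1.4 kcal/mol in the median; +1.0 kcal/mol to +1.7 kcal/mol covers eight of ten steps; this step is one of the counted; it lies within that span. Where a further step of this class comes in, to get the barrier in the conductor-like model of toluene, add 1.4 kcal/mol to the one in the gas phase; the margin on that is 0.4 kcal/mol (so far does the span reach from its median); the margin speaks of the shift alone and leaves open whether the continuum model is right. Taking this step as the case, 16.9 kcal/mol plus 1.4 kcal/mol is 18.3 kcal/mol, and the calculation in the conductor-like model of toluene has 18.4 kcal/mol, and that leaves 0.1 kcal/mol, inside the margin; with nothing added the gap would be 1.5 kcal/mol. With the geometries unchanged, a better level, ωB97M-V/def2-TZVP, gives this step a gas-phase barrier of 25.8 kcal/mol.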